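Start with what the forecaster could see, and what not. It had the drawn structures, the list of bonds that change, and the question; it had no energy, no length and no bond order. You have the same starting material: `C[N:7]1[C:3](=O)[N:1](O)C[C:4]1=O`, a ring of five atoms in which N1 carries a hydroxyl group and N7 a methyl group, with the carbonyl carbon C3 between the two nitrogens and the carbonyl carbon C4 on the other side of N7.

What has to happen? N7-C4 breaks and N1-C3 breaks, so N7 and C3 leave as `C[N:7]=[C:3]=O`. N1-C4 forms, and what remains closes to a ring of three atoms, `O=[C:4]1C[N:1]1O`. Trace the reacting atoms N1, C3, N7 and C4 and you find that they make a ring of four.

How did the reasoning go from there? The forecaster reasoned that the small ring of the product would be costly to build. It also reasoned that the starting ring would give up two delocalised amide linkages and would get only the cumulated isocyanate in return. From this the forecaster concluded that the barrier should be that of a thermally demanding extrusion. The forecaster inferred that a saddle point on such a climb should look like the products. It therefore expected N1-C3 to be stretched beyond an ordinary single bond, and it expected N1-C4 to be close to a bond already. The forecaster thought that the hydroxyl and methyl groups could not offset the cost of the small ring.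

Now the calculation, geometry before energy. Where does the new bond stand? The optimised saddle point has an N1-C4 distance of 1.58 Å at the transition state, against an N1-C4 distance of 1.36 Å at the product end of the path. On this distance, the blind forecast of 1.85 Å for N1-C4 at the transition state came out 0.27 Å too long. And the bond between N1 and the urea carbon? It starts from an N1-C3 distance of 1.40 Å at the reactant end of the path, and the saddle point shows an N1-C3 distance of 1.54 Å at the transition state. The forecast of 2.05 Å for N1-C3 came out 0.51 Å too long. The third bond gives you the contrast: N7-C4 at the transition state, 2.30 Å, is longer than N1-C3, 1.54 Å.

How far has each bond come? A word on terms: by bond order is meant the Wiberg bond order in the IAO basis, by charge the IAO charge, at B3LYP-D3(BJ)/def2-SVP. Counted that way, N7-C4 stands at 83% of its change in bond order at the transition state, N1-C4 stands at 61% of its change in bond order, and N1-C3 stands at 31% of its change in bond order. As for the sequence, along the path N7-C4 changes before N1-C4, and along the path N1-C3 lags behind N1-C4. For the average, the three forming and breaking bonds have made 58% of their change in bond order on average at the transition state. Concerning the place of the saddle point on the path, the blind forecast that the transition state would be late does not hold: this is a central transition state.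

That leaves the height. The convention is this: what follows is electronic energy at ωB97M-V/def2-TZVP on geometries from B3LYP-D3(BJ)/def2-SVP in the gas phase wherever nothing else is named, with each barrier counted from the minimum at the reactant end of the path. The computed end points are separated by a reaction energy in electronic energy between the minima at the two ends of the path at ωB97M-V/def2-TZVP//B3LYP-D3(BJ)/def2-SVP in the gas phase that comes to 67.4 kcal/mol. How high is the saddle point? You find a barrier of 88.2 kcal/mol in electronic energy above the minimum at the reactant end of the path at ωB97M-V/def2-TZVP//B3LYP-D3(BJ)/def2-SVP in the gas phase. For the height, then, the blind forecast of 55.0 kcal/mol for the barrier in electronic energy above the minimum at the reactant end of the path at ωB97M-V/def2-TZVP//B3LYP-D3(BJ)/def2-SVP in the gas phase came out 33.2 kcal/mol too low.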